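What sits at the reacting atoms on the left? The reactant is `CO[C:8](=[O:3])[CH2:1][Si:5](C)(C)C`. C8 is the carbonyl carbon of an ester group: it bears O3 as the carbonyl oxygen, a methoxy group and C1. C1 is a methylene carbon joined to C8 and to Si5, and Si5 carries three methyl groups.

What stands on the right? The product is `CO[C:8]([O:3][Si:5](C)(C)C)=[CH2:1]`. Here C1 is a methylene end double-bonded to C8, C8 carries the methoxy group and O3, and O3 is bonded to Si5, which carries three methyl groups.

The step drawn here, read from left to right, is a 1,3-shift of a silyl group from carbon to oxygen.

Which bonds differ between the two sides? Si5-O3 is a new bond on the product side, and Si5-C1 is lost. C1-C8 rises to a double bond, and C8-O3 drops to a single bond.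

By reaction energy is meant the difference between the reactant and the product, each at its lowest located minimum; the energies are electronic, in the gas phase; the geometries come from B3LYP-D3(BJ)/def2-SVP and stay the same at both levels. This step's reaction energy is 4.0 kcal/mol at B3LYP/def2-SVP and 4.9 kcal/mol at B3LYP-D3(BJ)/def2-SVP, a shift of +0.9 kcal/mol. Within the class, over 203 counted steps, shifts run from +0.2 kcal/mol to +2.8 kcal/mol in eight cases of ten, with a median of +1.4 kcal/mol; this step is among those counted and lies inside that span. As to a further step of the class, its reaction energy at B3LYP/def2-SVP plus 1.4 kcal/mol stands for the one at B3LYP-D3(BJ)/def2-SVP, allowing 1.4 kcal/mol, that span's farthest reach from its median; it is the shift's spread that the margin measures: how near either level comes to the true value is another matter. For this step the rule yields 4.0 kcal/mol plus 1.4 kcal/mol, that is 5.4 kcal/mol; at B3LYP-D3(BJ)/def2-SVP the calculation gives 4.9 kcal/mol; 0.5 kcal/mol apart, inside the margin.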